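What does this molecule split into, and which bonds change on the way?

Start with the groups at the reacting atoms, in the reaction as drawn: `C[S@:6](=[O:3])[S:7][CH2:4]c1ccc(Cl)cc1>>C[S:6][OH:3].Clc1ccc([CH:4]=[S:7])cc1`. The step drawn here, read from left to right, is a syn elimination of a thiosulfinate over five centres, giving a thiocarbonyl compound and a sulfenic acid.

On the left stands one molecule, `C[S@:6](=[O:3])[S:7][CH2:4]c1ccc(Cl)cc1`. C4 is a methylene carbon that carries H4 and the para-chlorophenyl ring and is joined to S7. S7 is bonded to S6, a sulfur that bears a methyl group and O3, drawn double-bonded, and S6 is drawn as a stereocentre. The atoms C4, S7, S6 and O3 form a chain, with H4 on the carbon end and O3 at the other end.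

On the right stand two molecules. One is the sulfenic acid `C[S:6][OH:3]`, in which the former H4 sits on O3. The other is the thiocarbonyl compound `[S:7]=[CH:4]c1ccc(Cl)cc1`, in which S7 is double-bonded to C4.

One bond is new: H4-O3, which joins the two ends of that chain. Two bonds are gone. H4-C4 breaks, which takes the hydrogen off carbon, and S7-S6 breaks, which parts the molecule into the two products. C4-S7 rises to a double bond, and S6-O3 drops to a single bond. The drawn stereocentre at S6 is gone on the right.

Everything here is at B3LYP-D3(BJ)/def2-SVP in the gas phase, the geometries and harmonic frequencies too; throughout this class one molecule becomes two; a reaction energy here is the product side's energy less the reactant side's, taken between the separate, relaxed molecules of the two sides. This step has an electronic reaction energy of 12.6 kcal/mol; with zero-point energy it stands at 10.6 kcal/mol: a correction of -2.0 kcal/mol. The correction is a change in zero-point energy, the energy that every vibration keeps even at absolute zero: two molecules made from one have fewer vibrations together than the one had. Across all classes, over 8,144 computed steps in which one molecule becomes two (none larger than 24 non-hydrogen atoms), -3.8 kcal/mol is the median correction, and from -5.0 kcal/mol to -2.4 kcal/mol lie four in five; for any such step of a class not counted here: take 3.8 kcal/mol off its electronic reaction energy; margin 1.4 kcal/mol. Narrowed to this class (83 counted steps) the median correction is -2.5 kcal/mol and four in five fall between -2.8 kcal/mol and -2.0 kcal/mol; this step's own correction lies at the upper end of that range. To estimate the reaction energy with zero-point energy of a further step of this class, take 2.5 kcal/mol off its electronic reaction energy and allow 0.5 kcal/mol (how far that range reaches from its median); the two margins come from how far the corrections scatter; the error of the level itself is in neither. For this step the count of molecules alone leads to 8.8 kcal/mol, the calculation to 10.6 kcal/mol: a gap of 1.8 kcal/mol, outside the count's margin of 1.4 kcal/mol. Worked with the class's median, 12.6 kcal/mol less 2.5 kcal/mol comes to 10.1 kcal/mol, 0.5 kcal/mol from the computed 10.6 kcal/mol, inside the class's margin of 0.5 kcal/mol; here the class's rule comes nearer.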